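The path starts at its reactant end, before any bond has started to change. The step as drawn is `C[C:6]#[N+:2][N-:7][C:3](CC#N)=[CH2:1]>>C[C:6]1=[N:2][N:7]=[C:3](CC#N)[CH2:1]1`. The step drawn here, read from left to right, is a 1,5-electrocyclisation of an N-vinyl nitrile imine.

The reactant, `[CH2:1]=[C:3](CC#N)[N-:7][N+:2]#[C:6]C`, is an open chain, and its reacting atoms can be read along it as the run C6, N2, N7, C3, C1. At one end of this run stands C6, a carbon joined by a triple bond to N2 and carrying a methyl group. N2 bears a formal positive charge and its neighbour N7 a formal negative charge, with a single line drawn between these two nitrogens. N7 is joined by a single bond to C3. C3 carries the cyanomethyl group, a methylene unit that ends in a cyano group, and is joined by a double bond to C1. C1 is the methylene end of the vinyl unit: it bears two hydrogens and no other substituent. C6 and C1 stand at the two ends of the run of five atoms, and nothing joins them in the reactant.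

The product, `C[C:6]1=[N:2][N:7]=[C:3](CC#N)[CH2:1]1`, holds the same atoms, so the step is an isomerisation with one molecule at each end of the path. It is a five-membered ring made of C6, N2, N7, C3 and C1, with the two nitrogens adjacent. Comparing the two drawings gives the changes. C6-C1 forms: this is the one new bond of the step, and it joins the two ends of the run, so a ring closes. C3-C1 drops to a single bond. N7-C3 rises to a double bond. C6-N2, triple as drawn in the reactant, is a double bond in the product. The formal charges of the reactant are gone, and the drawn product carries none.

Seen from the two atoms of the new bond, C6 brings its methyl group and C1 its two hydrogens, while the cyanomethyl group stands next to C1, on C3. The triple bond of the cyano group lies outside the run of reacting atoms, and no bond of that group is among those that change.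

At B3LYP-D3(BJ)/def2-SVP in the gas phase: electronic energies, counted from the minimum at the reactant end of the path; a bond's progress is the share made of its change in Wiberg bond order between the path's two ends. 19.1 kcal/mol is the barrier, -37.3 kcal/mol the reaction energy. The saddle point in numbers: C6-C1 2.38 Å (bond order 0.33). There the forming bond has come 28% of its way; in its class, 104 steps computed alike, the median is 26% and eight of ten lie between 25% and 28%: this step lies at the upper edge of that span, within a point of its end. Cut in two at their median reaction energy, -39.9 kcal/mol, these steps stand so: the more downhill half has its saddle points at a median of 26%, the other half at 27%: within a point of each other: in this class the two halves do not part; this step is of the less downhill half. Beside two other classes computed alike, from the most downhill on, each with its median reaction energy and the median of how far the bonds have come at its saddle points: this step's class, 104 steps: -39.9 kcal/mol, 26%; a four-electron ring opening of a 2H-oxete, 216 steps: -27.6 kcal/mol, 48%; a 1,3-dipolar cycloaddition of a diazo compound to a carbonyl group, 58 steps: -9.7 kcal/mol, 43%. Within 2 points of the median of this step's class: there lie eight of ten or more of its steps, and so much a next step of the class has to allow for. On the same geometries the more reliable ωB97M-V/def2-TZVP gives this step a reaction energy of -47.9 kcal/mol. At ωB97M-V/def2-TZVP the median reaction energy for this step's class would be about -51 kcal/mol in place of -39.9 kcal/mol.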